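Start with what hangs on the reacting atoms. In `[H]/[N:1]=[C:3](/[CH2:6]/[C:2](N)=N\[H])[NH:5]O` one methylene carbon, C6, joins two carbons that each carry two nitrogens. C2 bears an imino group and an amino group. C3 bears the imino nitrogen N1, with its one hydrogen, and N5, and N5 in turn bears one hydrogen and a hydroxyl group. The step as drawn is `[H]/N=[C:2](/N)[CH2:6]/[C:3](=[N:1]/[H])[NH:5]O>>[NH:1]=[C:3]=[CH2:6].[H]/N=[C:2](/N)[NH:5]O`. A carbon-nitrogen bond forms, a carbon-carbon bond breaks, a carbon-nitrogen bond breaks and a carbon-carbon single bond becomes a double bond: this pattern the step shares with the other members of its class, steps that start from one molecule, all from two public data sets, all recomputed alike. In the steps of one class the same bonds change and the same ones share an atom; the members have at most 10 non-hydrogen atoms.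

One molecule gives two. On the nitrogen side, N5-C3 breaks and N5-C2 forms, handing N5 with its hydroxyl group from C3 over to C2. On the carbon side, C6-C2 breaks and C6-C3 rises to a double bond. At the saddle point the reacting atoms N5, C2, C6 and C3 form a four-membered ring, and N1 lies outside it. New in `[CH2:6]=[C:3]=[NH:1]` is the double bond at C6: C3 now carries two double bonds, one to N1 and one to C6, and C6 is a terminal methylene carbon. This small fragment is a ketenimine. New in `[H]/N=[C:2](/N)[NH:5]O` is the bond from C2 to N5: C2 now bears three nitrogens, namely the imino group, the amino group and N5.

Counted from the minimum at the reactant end of the path: electronic energies, gas phase, geometries from B3LYP-D3(BJ)/def2-SVP throughout. Between B3LYP/def2-SVP and B3LYP-D3(BJ)/def2-SVP this step's barrier moves by -1.9 kcal/mol: from 78.6 kcal/mol to 76.7 kcal/mol. The 419 steps of its class computed alike show -0.5 kcal/mol in the median for that change, eight of ten between -1.5 kcal/mol and +0.1 kcal/mol: this step lies under the lower end of that span. From B3LYP/def2-SVP to B3LYP-D3(BJ)/def2-SVP the class hardly moves in the median, by -0.5 kcal/mol; a next step of this class computed alike is best given the allowance: 1.0 kcal/mol around its barrier at B3LYP/def2-SVP with the median added, which held for eight of ten or more of the counted steps. With nothing added this step's barriers at B3LYP/def2-SVP and at B3LYP-D3(BJ)/def2-SVP lie 1.9 kcal/mol apart; the class's median added gives a sum of 78.1 kcal/mol, 1.4 kcal/mol away: outside the allowance. This step is one of the 419 steps counted.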